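Which end of the triple bond of `C#Cc1cccnc1` ends up on sulfur?

Across from it stands `COC(=O)C[C:2]#[N+:6][S-:4]`. Its chain of three atoms runs from C2 through N6 to S4, with a triple bond between C2 and N6, a formal positive charge on N6 and a formal negative charge on S4. C2 also carries a methylene group that leads on to the methyl ester. The other molecule, labelled `c1cncc([C:7]#[CH:3])c1`, has two different carbons in its triple bond: C7 carries the pyridine ring and C3 carries a hydrogen atom. The two ends of the chain, C2 and S4, each need one of these carbons, and there are two ways of pairing them.

One way is the substituted carbon at carbon path, `COC(=O)C[C:2]#[N+:6][S-:4].c1cncc([C:7]#[CH:3])c1>>COC(=O)C[c:2]1[n:6][s:4][cH:3][c:7]1-c1cccnc1`. Here C2-C7 forms and S4-C3 forms, and the pyridine ring comes to stand next to the carbon with the ester side chain. The other way is the substituted carbon at sulfur path, `COC(=O)C[C:2]#[N+:6][S-:4].c1cncc([C:7]#[CH:3])c1>>COC(=O)C[c:2]1[n:6][s:4][c:7](-c2cccnc2)[cH:3]1`. Here C2-C3 forms and S4-C7 forms, and the pyridine ring ends up on the carbon joined to sulfur. Both products hold a five-membered ring of one sulfur, one nitrogen and three carbons. On both paths C2-N6 and C7-C3, drawn as triple bonds, end up as ring bonds. The ester group and the pyridine ring keep all their own bonds.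

Three questions stay open. What do the transition states of the two pairings share? How do the two carbons of the triple bond compare at each of them? And how high is each barrier?

Start with what is shared, and with the terms for it: bond orders are Wiberg bond orders in the IAO basis and charges are IAO charges, at B3LYP-D3(BJ)/def2-SVP. The transition state is early in both paths, and the two paths are about the same in the mean share of their change in bond order that the two forming bonds have made and the charge on C2, all at the transition state.

The differences begin at the two carbons of the triple bond. With C7 paired to C2 and C3 paired to S4, these carbons carry -0.08 e on C7 at the transition state of the substituted carbon at carbon path and -0.20 e on C3. With the pairing swapped, C7 and C3 carry -0.01 e on C7 at the transition state of the substituted carbon at sulfur path and -0.24 e on C3.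

How much energy does the closing of the ring release, and how high is the way there? Now the energies: barriers are counted from the separated molecules; unless something else is named they are given in electronic energy, in the gas phase, at ωB97M-V/def2-TZVP//B3LYP-D3(BJ)/def2-SVP. The reaction energy in electronic energy between the separate, relaxed molecules of the two sides at ωB97M-V/def2-TZVP//B3LYP-D3(BJ)/def2-SVP in the gas phase on the substituted carbon at carbon path, -89.5 kcal/mol, and that on the substituted carbon at sulfur path, -89.1 kcal/mol, are about the same.

The barriers come next. Going from the substituted carbon at carbon path to the substituted carbon at sulfur path raises the barrier in electronic energy above the separated molecules at ωB97M-V/def2-TZVP//B3LYP-D3(BJ)/def2-SVP in the gas phase by 3.1 kcal/mol, from 7.1 kcal/mol to 10.2 kcal/mol. Put side by side, the substituted carbon at carbon path is favoured over the substituted carbon at sulfur path, of the paths computed. Another pair of barriers stands beside this one, and the barrier in electronic energy above the separated molecules at B3LYP-D3(BJ)/def2-SVP in the gas phase on the substituted carbon at sulfur path, 4.1 kcal/mol, is higher than that on the substituted carbon at carbon path, 1.5 kcal/mol.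

What sets the two transition states apart? How evenly do the two new bonds develop on each path? The synchronicity at the transition state of the substituted carbon at carbon path, 0.86, is larger than that at the transition state of the substituted carbon at sulfur path, 0.79. The remaining question concerns sulfur, the atom that meets C3 on one path and C7 on the other. The charge on S4 at the transition state of the substituted carbon at carbon path, 0.06 e, is more positive than that at the transition state of the substituted carbon at sulfur path, 0.00 e.

Does the charge on S4 at the transition state go along with the barrier in this pair?

In this pair the lower barrier in electronic energy above the separated molecules at ωB97M-V/def2-TZVP//B3LYP-D3(BJ)/def2-SVP in the gas phase goes with the more positive charge on S4 at the transition state.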